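The reactant is a five-membered ring, `C[C:4]1=[C:5](Br)[O:3][C:10](=[O:2])[C:7]1=[O:6]`, with one ring oxygen, O3, and four ring carbons. A methyl group sits on C4 and a bromine on C5, and these two carbons share the ring's double bond. C5 is bonded to O3, and O3 to C10, a carbonyl carbon that bears O2. C10 is bonded to C7, a further carbonyl carbon that bears O6, and C7 is bonded to C4, which completes the ring. The step as drawn is `C[C:4]1=[C:5](Br)[O:3][C:10](=[O:2])[C:7]1=[O:6]>>C[C:4]([C:5](Br)=[O:3])=[C:7]=[O:6].[C-:10]#[O+:2]`. The step drawn here, read from left to right, is a loss of carbon monoxide from a furan-2,3-dione to an alpha-oxoketene. Two bonds break, O3-C10 and C10-C7, and C10 departs with O2 as carbon monoxide. O3-C5 rises to a double bond, C4-C5 drops to a single bond, C7-C4 rises to a double bond, and C10-O2 rises to a triple bond. C4 retains the methyl group and C5 retains the bromine.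

How high is the saddle point of this step, and what does the reaction energy come to? How far do these two numbers differ from level to level? The saddle point and the minima on both sides were optimised at B3LYP-D3(BJ)/def2-SVP, and every other level is a single point on those geometries. Energies are given in electronic energy at B3LYP-D3(BJ)/def2-SVP in the gas phase, unless something else is named, and a barrier is counted from the reactant at its lowest located minimum. On this footing the step has a barrier in electronic energy above the reactant at its lowest located minimum at B3LYP-D3(BJ)/def2-SVP in the gas phase that comes to 21.6 kcal/mol. Its two sides are separated by a reaction energy in electronic energy between the separate, relaxed molecules of the two sides at B3LYP-D3(BJ)/def2-SVP in the gas phase that comes to 11.7 kcal/mol.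

What does the first single point make of the same structures? The step now has a barrier in electronic energy above the reactant at its lowest located minimum at M06-2X/6-31G(d)//B3LYP-D3(BJ)/def2-SVP in the gas phase that comes to 23.4 kcal/mol. Its two sides are separated by a reaction energy in electronic energy between the separate, relaxed molecules of the two sides at M06-2X/6-31G(d)//B3LYP-D3(BJ)/def2-SVP in the gas phase that comes to 10.4 kcal/mol. Going from B3LYP-D3(BJ)/def2-SVP to M06-2X/6-31G(d)//B3LYP-D3(BJ)/def2-SVP, in electronic energy in the gas phase, raises the barrier, counted from the reactant at its lowest located minimum, by 1.9 kcal/mol.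

Two single points remain, and they use the same basis set. The first of them assigns the step a barrier in electronic energy above the reactant at its lowest located minimum at PBE0-D3(BJ)/def2-TZVP//B3LYP-D3(BJ)/def2-SVP in the gas phase that comes to 25.4 kcal/mol. For the two sides it has a reaction energy in electronic energy between the separate, relaxed molecules of the two sides at PBE0-D3(BJ)/def2-TZVP//B3LYP-D3(BJ)/def2-SVP in the gas phase that comes to 15.5 kcal/mol. Going from B3LYP-D3(BJ)/def2-SVP to PBE0-D3(BJ)/def2-TZVP//B3LYP-D3(BJ)/def2-SVP, in electronic energy in the gas phase, raises the barrier, counted from the reactant at its lowest located minimum, by 3.9 kcal/mol. The other one assigns the step a barrier in electronic energy above the reactant at its lowest located minimum at ωB97X-D/def2-TZVP//B3LYP-D3(BJ)/def2-SVP in the gas phase that comes to 23.8 kcal/mol. For the two sides it has a reaction energy in electronic energy between the separate, relaxed molecules of the two sides at ωB97X-D/def2-TZVP//B3LYP-D3(BJ)/def2-SVP in the gas phase that comes to 7.7 kcal/mol. Going from B3LYP-D3(BJ)/def2-SVP to ωB97X-D/def2-TZVP//B3LYP-D3(BJ)/def2-SVP, in electronic energy in the gas phase, raises the barrier, counted from the reactant at its lowest located minimum, by 2.2 kcal/mol.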